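Student: Which bonds have to be made and broken in `C[N:3]([C:6]#N)[C:7](=O)[N:8](C)C>>C[N:3]=[C:7]=O.C[N:8](C)[C:6]#N`, and how far apart do two kinds of calculation put the barrier of this step?

Tutor: N8-C6 has to form, and N3-C6 and N8-C7 have to break. The steps of one class all share one pattern of changing bonds between the same elements; in this step a carbon-nitrogen bond forms, two carbon-nitrogen bonds break and a carbon-nitrogen single bond becomes a double bond; the members are steps that start from one molecule, taken from a public data set and computed anew. The sorting looks at the changing bonds and at which of them share an atom, at nothing beyond in the molecule; the members hold up to 10 non-hydrogen atoms. Now to the drawing. The reactant `C[N:3]([C:6]#N)[C:7](=O)[N:8](C)C` is a urea: C7 carries the carbonyl oxygen and stands between N3 and N8. N3 bears a methyl group and the cyano group, whose carbon is C6. N8 bears two methyl groups. C6 has a triple bond to the cyano nitrogen and a single bond to N3. N8 and C6 stand apart in the reactant, joined through C7 and N3. At the saddle point the reacting atoms N3, C6, C7 and N8 form a ring of four atoms. N8 exchanges C7 for C6 as its partner, and one molecule becomes two. Methyl isocyanate `C[N:3]=[C:7]=O` is new on one side: N3-C7 rises to a double bond, and N3 bears the methyl group and C7 alone. Dimethylcyanamide `C[N:8](C)[C:6]#N` is new on the other: the new N8-C6 bond puts the cyano group on N8, beside its two methyl groups. On geometries from B3LYP-D3(BJ)/def2-SVP throughout: electronic energies in the gas phase, with barriers from the minimum at the reactant end of the path. This step's barrier is 52.2 kcal/mol at M06-2X/def2-TZVP and 50.7 kcal/mol at ωB97M-V/def2-TZVP: it moves by -1.5 kcal/mol. Over 162 steps of the class, computed alike, that change has a median of -1.2 kcal/mol; its middle eight tenths run from -1.9 kcal/mol to -0.5 kcal/mol: this step lies inside that span. Take the barrier at M06-2X/def2-TZVP of a next step computed alike and add the median of its class; the barrier at ωB97M-V/def2-TZVP should lie within 0.7 kcal/mol of that: it held in eight of ten or more of these steps. If nothing is added, this step's barrier at M06-2X/def2-TZVP is 1.5 kcal/mol off the one at ωB97M-V/def2-TZVP; with the median added the sum reads 51.0 kcal/mol and misses by 0.3 kcal/mol: within the allowance. This step is one of the 162 steps counted.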